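Look at what sits around sulfur in this reaction, `CC[S@@:3]([CH2:2][CH:5]=[CH2:8])=[O:4]>>CC[S:3][O:4][CH2:8][CH:5]=[CH2:2]`: S3 bears an ethyl group, the oxygen O4 and the methylene carbon C2, and that methylene is joined to a vinyl group, C5 and C8.

The step drawn here, read from left to right, is a [2,3]-sigmatropic rearrangement of an allylic sulfoxide or selenoxide (the Mislow-Evans type).

What is the reactant, then? It is an allyl ethyl sulfoxide, `[CH2:8]=[CH:5][CH2:2][S@@:3](=[O:4])CC`. S3 carries O4 by a double bond, and the configuration at S3 is drawn as defined. The allyl chain runs from C2, the methylene on sulfur, through C5, which bears one hydrogen, to C8, a terminal methylene joined to C5 by a double bond. The ethyl group stays on sulfur, and none of its bonds changes as drawn.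

Which bonds have to change? At one end of the allyl chain, C8-O4 forms, a new carbon-oxygen bond. At the other end, C2-S3 breaks, and the chain is cut from sulfur. Within the chain, C5-C2 rises to a double bond and C8-C5 drops to a single bond. S3-O4 drops to a single bond too. That makes one bond formed, one broken and three changing their order.

And what is new in the product? It is a sulfenate ester, `[CH2:2]=[CH:5][CH2:8][O:4][S:3]CC`: O4 now bears the allyl chain through C8, C2 is the terminal methylene of a new double bond, and S3 holds the ethyl group and O4 by single bonds.

Where do the reacting atoms stand at the saddle point? There, S3, O4, C8, C5 and C2 form a ring of five atoms.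

The geometries come from B3LYP-D3(BJ)/def2-SVP; the barriers, electronic energies in the gas phase, count from the reactant at its lowest located minimum.

The barrier of this step: 13.6 kcal/mol at B3LYP-D3(BJ)/def2-SVP; 26.6 kcal/mol at ωB97M-V/def2-TZVP; the move, +13.0 kcal/mol.

Eight of ten of the 63 steps of its class computed alike show a move between +7.2 kcal/mol and +13.2 kcal/mol, with a median of +12.1 kcal/mol: this step lies inside that span.

What to allow for on a next step of this class computed alike: 4.9 kcal/mol around the barrier at B3LYP-D3(BJ)/def2-SVP with the class's median added, as in eight of ten or more of these steps.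

For this step too the sum came within the allowance: 25.7 kcal/mol, 0.9 kcal/mol from its barrier at ωB97M-V/def2-TZVP; taken as it is, the barrier at B3LYP-D3(BJ)/def2-SVP misses that at ωB97M-V/def2-TZVP by 13.0 kcal/mol; this step is one of the 63 steps counted.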